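`CS[C:2](=[S:4])[O:5][CH2:8]/[CH:7]=[CH:1]/O[Si](C)(C)C`

S4-C1 and O5-C8 are the two bonds at stake in `CS[C:2](=[S:4])[O:5][CH2:8]/[CH:7]=[CH:1]/O[Si](C)(C)C>>CS[C:2]([S:4][C@H:1](O[Si](C)(C)C)[CH:7]=[CH2:8])=[O:5]`. S4-C1 forms and O5-C8 breaks. The step drawn here, read from left to right, is a [3,3] rearrangement of an O-allylic thiono compound to the S-allylic thiolo compound, drawn as one step.

The drawing demands more than those two changes. C2-O5 rises to a double bond and S4-C2 drops to a single bond. C8-C7 rises to a double bond and C7-C1 drops to a single bond. C8 is a methylene carbon in the reactant. C1, the carbon that takes the sulfur, carries the trimethylsilyloxy group, and C2 keeps its methylsulfanyl group.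

What has to be known before anything can be claimed? Does a stop lie between breaking and forming, or is there none? If there is none, which of the two bonds moves first? And where does charge go on the way?

Along the path the bonds change in one stage. At the transition state the reacting atoms S4, C2, O5, C8, C7 and C1 form a ring of six atoms, and that ring is a boat. The optimised saddle point has 2.76 Å for S4-C1 and 2.10 Å for O5-C8 at the transition state. For scale, the ends of the path offer O5-C8 measuring 1.46 Å at the reactant end of the path and S4-C1 measuring 1.90 Å at the product end of the path.

How far has each bond really come? By bond order is meant the Wiberg bond order in the IAO basis, by charge the IAO charge, at B3LYP-D3(BJ)/def2-SVP. S4-C1 stands at 23% of its change in bond order at the transition state, and O5-C8 stands at 70% of its change in bond order. Along the path S4-C1 lags behind O5-C8. Where, then, does this point lie between reactant and product? On average the two forming and breaking bonds stand at 46% of their change in bond order at the transition state, and the transition state is central.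

Does charge gather on O5 as O5-C8 stretches? The calculation assigns O5 with a charge of -0.30 e at the reactant end of the path and O5 with a charge of -0.42 e at the transition state. And what of C1, with its trimethylsilyloxy group? Here the values are C1 with a charge of 0.11 e at the reactant end of the path and C1 with a charge of 0.20 e at the transition state.

How high is the climb, and how much of the answer rests on the choice of functional? Here the level is ωB97M-V/def2-TZVP//B3LYP-D3(BJ)/def2-SVP in the gas phase, energies are told in electronic energy with zero-point energy and a barrier is measured from the reactant at its lowest located minimum, save where something else is named. The barrier in electronic energy with zero-point energy above the reactant at its lowest located minimum in the gas phase, always with the saddle point and the minima on both sides as optimised at B3LYP-D3(BJ)/def2-SVP, comes to 15.8 kcal/mol at B3LYP-D3(BJ)/def2-SVP, 18.0 kcal/mol at B3LYP/6-31G(d), 19.7 kcal/mol at PBE0-D3(BJ)/def2-SVP, 19.0 kcal/mol at PBE0-D3(BJ)/def2-TZVP and 21.9 kcal/mol at ωB97M-V/def2-TZVP.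

Does a surrounding medium change the height? The barrier, counted from the reactant at its lowest located minimum, falls by 3.5 kcal/mol on the way from the gas phase into the SMD (solvation model based on density) continuum model of acetonitrile, at B3LYP-D3(BJ)/def2-SVP, in electronic energy. The barrier, counted from the reactant at its lowest located minimum, falls by 1.5 kcal/mol on the way from the gas phase into the SMD (solvation model based on density) continuum model of toluene, at B3LYP-D3(BJ)/def2-SVP, in electronic energy.

Where does the step end? The path closes with a -10.6 kcal/mol reaction energy in electronic energy with zero-point energy between the reactant and the product, each at its lowest located minimum at ωB97M-V/def2-TZVP//B3LYP-D3(BJ)/def2-SVP in the gas phase.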